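Look with me at the reaction as drawn: `C=[C:8]=[O:2].C[CH:6]=[C:5]=O>>C=[C:8]1[O:2][C:5](=O)[C@@H:6]1C`. Which groups sit on the reacting atoms, and which sit next to them? Take the left-hand partner, `C=[C:8]=[O:2]`. Its C8 carries two double bonds, one to a methylene group and one to O2. The only hydrogens of this partner sit on that methylene end. Now take the right-hand partner, `C[CH:6]=[C:5]=O`. Its C6 carries a methyl group and one hydrogen, and a double bond joins it to C5. C5 carries an unlabelled oxygen through a second double bond. So each partner holds a chain of carbon, carbon and oxygen joined by two double bonds, and the two chains differ at the terminal carbon: a bare methylene end in one, a methyl-bearing C6 in the other.

As drawn, from left to right, this step is a [2+2] cycloaddition of two ketenes to a 4-alkylidene beta-lactone (the diketene type).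

What happens at these atoms? Two bonds form: C6-C8 and C5-O2. Which atom goes to which? C6, the carbon with the methyl group, bonds to C8, the central carbon of the other partner. C5, the central carbon of its own chain, bonds to O2, the terminal oxygen of the other partner. And what becomes of the old double bonds? C6-C5 drops to a single bond, and C8-O2 drops to a single bond. No bond breaks in the drawn structures. Two double bonds pass through unchanged as drawn: the one from C8 to its methylene group, and the one from C5 to its unlabelled oxygen.

Now read the product, `C=[C:8]1[O:2][C:5](=O)[C@@H:6]1C`. Its ring has four members: C8, O2, C5 and C6. Walk round it and name what each ring atom bears. C8 keeps the methylene group, now outside the ring. O2 stands between C8 and C5. C5 bears the carbonyl oxygen outside the ring, so it now carries two oxygens, and together they make the ester group of the lactone. C6 bears the methyl group and its one hydrogen, and it is drawn as a stereocentre with a defined configuration.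

Energies are electronic, at B3LYP-D3(BJ)/def2-SVP in the gas phase, counted from the complex of the two partners; how far a bond has come means the share made of its change in Wiberg bond order between the path's two ends. This step's barrier is 22.3 kcal/mol and its reaction energy -25.8 kcal/mol. The saddle point in numbers: C6-C8 1.74 Å (bond order 0.61) and C5-O2 2.37 Å (bond order 0.14). On the mean the two forming bonds have come 38% of their way at the saddle point; the 251 steps of its class computed alike show a median of 33%, eight of ten between 26% and 44%: this step lies inside that span. Cut in two at their median reaction energy, -30.8 kcal/mol, these steps part so: the more downhill half has its saddle points at a median of 28%, the other half at 39%: in this class the bonds have come less far at the saddle points of the more downhill steps; this step is of the less downhill half. Three classes computed alike, in the order of their median reaction energies, each with that median and with the median of how far the bonds have come at its saddle points: 78 steps of the kind a Diels-Alder reaction with an alkyne as the dienophile: -54.9 kcal/mol, 29%; this step's own class, 251 steps: -30.8 kcal/mol, 33%; 284 steps of the kind a four-electron ring opening of a 1-azetine: -6.2 kcal/mol, 46%. Of every 100 steps of this step's class 97 have the bond in C6-C8's place further along at the saddle point, 0 the one in C5-O2's place, and in 3 the two are level or no call can be made; in this step C6-C8 is the further along. On a next step of this step's class allow for 11 points to either side of the class's median: eight of ten or more of its steps lie within that; less far the more downhill that next step is.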